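`Fc1cccc([C@@H:4]2[CH:7]=[CH:2][O:8]2)c1`

Which bonds between O8, C4, C2 and C7 must be made and broken in `Fc1cccc([C@@H:4]2[CH:7]=[CH:2][O:8]2)c1>>Fc1cccc(/[CH:4]=[CH:7]/[CH:2]=[O:8])c1`, and what is the molecule on each side of the step?

The step drawn here, read from left to right, is a four-electron ring opening of a 2H-oxete.

O8-C4 breaks, and no pair of atoms gains a bond that it lacked in the reactant. O8-C2 rises to a double bond, C7-C4 rises to a double bond, and C2-C7 drops to a single bond. The reactant is a four-membered ring of one oxygen and three carbon atoms, and a phenyl ring bearing fluorine meta to the point of attachment stands on its saturated carbon. That saturated carbon is C4, a stereocentre bonded to O8, to C7, to one hydrogen and to the aryl ring. In the reactant, O8 is an ether oxygen bridging C4 and C2, and C2 and C7 each carry one hydrogen. The product is an open-chain unsaturated aldehyde. C2 is its aldehyde carbon, with one hydrogen, and O8 is its carbonyl oxygen. C7 and C4 are its alkene carbons, each with one hydrogen, and that double bond is drawn E, with the aryl ring on C4 trans to the aldehyde carbon on C7.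

All energies are electronic energies in the gas phase; by reaction energy is meant the difference between the reactant and the product, each at its lowest located minimum; one set of geometries, optimised at B3LYP-D3(BJ)/def2-SVP, serves both levels.

At B3LYP-D3(BJ)/def2-SVP this step's reaction energy is -33.8 kcal/mol; at B3LYP-D3(BJ)/def2-TZVP it is -35.2 kcal/mol; that is a shift of -1.4 kcal/mol.

Over 319 counted steps of this class, the shift has its median at -0.9 kcal/mol; -1.8 kcal/mol to -0.1 kcal/mol holds eight of ten; among those counted, this step lies inside that span.

For a further step of this class, the class's rule gives its reaction energy at B3LYP-D3(BJ)/def2-TZVP as the one at B3LYP-D3(BJ)/def2-SVP less 0.9 kcal/mol, allowing 0.9 kcal/mol, that span's farthest reach from its median; the margin is on the shift between the two levels alone, not on how accurate either level is.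

Worked on this step, -33.8 kcal/mol less 0.9 kcal/mol makes -34.7 kcal/mol, against -35.2 kcal/mol at B3LYP-D3(BJ)/def2-TZVP; the difference, 0.5 kcal/mol, is inside the margin. With the geometries unchanged, a better level, ωB97M-V/def2-TZVP, gives this step a reaction energy of -28.2 kcal/mol.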